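In `[CH:1]#[C:8][C@@H:7]([O:9][CH:3]=[CH2:6])c1ccc(C)cc1` the carbon C7 bears three groups: a para-tolyl ring, the ethynyl unit C8-C1 with its terminal hydrogen, and the ether oxygen O9. On the other side of O9 stands a vinyl group made of C3 and C6. Counted from C1 through C8, C7, O9 and C3 to C6, the reacting atoms form a chain of six, and at the transition state they close to a ring of six atoms. C6-C1 forms and O9-C7 breaks. C3-O9 rises to a double bond, and so does C7-C8. C6-C3 drops to a single bond, and C8-C1 drops to a double bond. The product `Cc1ccc([CH:7]=[C:8]=[CH:1][CH2:6][CH:3]=[O:9])cc1` is thus an aldehyde whose methylene carbon C6 is attached to an allene, with the tolyl ring at the allene's other end.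

The forecaster reasoned that positive character should build at C7 as the ether bond stretches. It reasoned that the tolyl ring would spread this charge, and that the barrier should be lowered by it. The forecaster argued that bending the alkyne toward an allene would push the barrier back up. For the reaction energy, the forecaster expected the conversion of the vinyl ether double bond into a carbonyl group to be the driving force. It thought that the cumulated allene would take back part of this, and that the aryl group next to the allene should recover some of the loss.

On conventions, what follows is electronic energy at ωB97M-V/def2-TZVP on geometries from B3LYP-D3(BJ)/def2-SVP in the gas phase wherever nothing else is named, with each barrier counted from the minimum at the reactant end of the path. For this saddle point the calculation gives a barrier in electronic energy above the minimum at the reactant end of the path at ωB97M-V/def2-TZVP//B3LYP-D3(BJ)/def2-SVP in the gas phase that comes to 29.6 kcal/mol. On the height of the climb, the blind forecast of 30.0 kcal/mol for the barrier in electronic energy above the minimum at the reactant end of the path at ωB97M-V/def2-TZVP//B3LYP-D3(BJ)/def2-SVP in the gas phase was 0.4 kcal/mol too high, which counts as a hit. The two minima are separated by a -25.3 kcal/mol reaction energy in electronic energy between the minima at the two ends of the path at ωB97M-V/def2-TZVP//B3LYP-D3(BJ)/def2-SVP in the gas phase. The blind forecast of -14.0 kcal/mol for the reaction energy in electronic energy between the minima at the two ends of the path at ωB97M-V/def2-TZVP//B3LYP-D3(BJ)/def2-SVP in the gas phase was 11.3 kcal/mol too high.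

The same saddle point can be quoted in other kinds of energy. With vibrational terms included, going from electronic energy to electronic energy with zero-point energy at B3LYP-D3(BJ)/def2-SVP in the gas phase lowers the barrier, counted from the minimum at the reactant end of the path, by 1.5 kcal/mol. Next, going from electronic energy to enthalpy at B3LYP-D3(BJ)/def2-SVP in the gas phase lowers the barrier, counted from the minimum at the reactant end of the path, by 1.9 kcal/mol. The harmonic treatment yields a barrier in free energy (harmonic, 1 atm) above the minimum at the reactant end of the path at ωB97M-V/def2-TZVP//B3LYP-D3(BJ)/def2-SVP in the gas phase that comes to 29.4 kcal/mol. In the treatment of low modes after Grimme, each vibration's entropy is placed between that of a harmonic oscillator and that of a free rotor, closer to the rotor the softer the vibration, while zero-point energy and enthalpy stay harmonic. Treated this way, the step has a barrier in free energy (low modes after Grimme, 1 atm) above the minimum at the reactant end of the path at ωB97M-V/def2-TZVP//B3LYP-D3(BJ)/def2-SVP in the gas phase that comes to 28.9 kcal/mol. At the other standard state one finds a barrier in free energy (low modes after Grimme, 1 M) above the minimum at the reactant end of the path at ωB97M-V/def2-TZVP//B3LYP-D3(BJ)/def2-SVP in the gas phase that comes to 28.9 kcal/mol.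

The geometries can also be kept and the level changed: the barrier in electronic energy above the minimum at the reactant end of the path in the gas phase, always with the saddle point and the minima on both sides as optimised at B3LYP-D3(BJ)/def2-SVP, comes to 22.9 kcal/mol at B3LYP-D3(BJ)/def2-SVP, 22.3 kcal/mol at B3LYP/6-31G(d), 29.9 kcal/mol at M06-2X/6-311+G(d,p), 30.6 kcal/mol at M06-2X/def2-TZVP and 29.6 kcal/mol at ωB97M-V/def2-TZVP. Against the geometry's own level, in electronic energy in the gas phase, the change from B3LYP-D3(BJ)/def2-SVP to B3LYP/6-31G(d)//B3LYP-D3(BJ)/def2-SVP moves the barrier, counted from the minimum at the reactant end of the path, by 0.6 kcal/mol, which counts as about the same. With the first of the two other basis sets, in electronic energy in the gas phase, the change from B3LYP-D3(BJ)/def2-SVP to M06-2X/6-311+G(d,p)//B3LYP-D3(BJ)/def2-SVP raises the barrier, counted from the minimum at the reactant end of the path, by 7.0 kcal/mol. Finally, in electronic energy in the gas phase, the change from B3LYP-D3(BJ)/def2-SVP to M06-2X/def2-TZVP//B3LYP-D3(BJ)/def2-SVP raises the barrier, counted from the minimum at the reactant end of the path, by 7.7 kcal/mol.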